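The bonds to be made and broken are read off the drawn reaction, `C/[N:8]=[N+:7](\C)[N-:5]C1CC1.C1C[CH:4]=[CH:1]O1>>C[N:8]1[N:7](C)[N:5](C2CC2)[C@@H:4]2CCO[C@H:1]12`. The step drawn here, read from left to right, is a 1,3-dipolar cycloaddition of an azimine to an alkene. Two bonds have to be made, N8-C1 and N5-C4, and no bond has to be broken outright: N8-N7 and C1-C4, each drawn double, each drop to a single bond. The azimine `C/[N:8]=[N+:7](\C)[N-:5]C1CC1` is an open chain of three nitrogen atoms. N7, the middle atom, carries the formal positive charge and a methyl group. N8, one end of the chain, carries a methyl group of its own. N5, the other end, carries the formal negative charge and a cyclopropyl group, and a single bond joins it to N7 as drawn. The alkene `[CH:4]1=[CH:1]OCC1` is a five-membered ring of one oxygen atom and four carbon atoms. Its double bond is C1-C4: C1 is bonded to the ring oxygen, C4 to a ring methylene group, and each bears one hydrogen. The product `C[N:8]1[C@H:1]2OCC[C@H:4]2[N:5](C2CC2)[N:7]1C` holds a new five-membered ring of N8, N7, N5, C4 and C1, fused to the oxygen ring along C1-C4, and it carries no formal charges. C1 now bears the ring oxygen and N8, and C4 bears the ring methylene group and N5.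
In this class two molecules meet at the saddle point; its barriers here are measured from the separated molecules, at B3LYP-D3(BJ)/def2-SVP, on that level's own geometries and harmonic frequencies, each gas ideal at 1 atm, 298.15 K. Zero-point energy, thermal enthalpy and entropy all change on the way up; the first two changes, and minus the temperature times the third, make the electronic barrier a free energy of activation. For this step the calculation gives 13.0 kcal/mol in electronic energy and 28.0 kcal/mol in free energy: its correction is +15.0 kcal/mol. At the saddle point the two partners travel and tumble as one body; the free motion that is lost shows in the entropy term, +14.5 kcal/mol by itself. 198 of this class's steps give a median correction of +15.4 kcal/mol; their middle four fifths span +14.1 kcal/mol to +16.4 kcal/mol; the step told here lies inside that range. On a further step of the class add 15.4 kcal/mol to the electronic barrier and keep a margin of 1.3 kcal/mol: that held in at least four of five counted steps. Tried on this step: 13.0 kcal/mol and 15.4 kcal/mol add up to 28.4 kcal/mol; the calculation gives 28.0 kcal/mol: 0.4 kcal/mol off, inside the margin.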